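What sits at the reacting atoms? In `COc1ccccc1[C:1]1=[CH:7][C@@H:5](C)[N:4]=[N:6][CH2:3]1` the six-membered ring holds a nitrogen-nitrogen double bond between N4 and N6. C5, next to N4, carries a methyl group and one hydrogen. C3, next to N6, is a methylene. C1 bears the ortho-methoxyphenyl group and is double-bonded to C7, a ring carbon with one hydrogen that is joined to C5. The second drawing, `COc1ccccc1[C:1]1=[CH:7][C@H:5](C)[N:4]=[N:6][CH2:3]1`, differs in one thing alone: the sense of the stereocentre at C5. The two are mirror images, and either enantiomer can take either of the routes described below.

What has to change? C5-N4 and C3-N6 break, C5-C7 and C1-C3 rise to double bonds, C7-C1 drops to a single bond, and N4 and N6 leave as dinitrogen. These bonds are the same on both routes. The fork lies in the geometry of the new alkene between C7 and C5: the E-alkene path ends in `C=C(/C=C/C)c1ccccc1OC`, the Z-alkene path in `C=C(/C=C\C)c1ccccc1OC`.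

What could tell the two routes apart before any calculation? The forecaster reasoned that the difference would lie in the transition states. The forecaster pictured the methyl group on the Z-alkene path turned toward the inside of the forming diene, where it would meet a hydrogen on C3 and the aryl-bearing C1. On the E-alkene path the methyl group would point outward into open space. The forecaster expected that the E-alkene path would have the lower barrier. It also guessed a size for the gap between the two barriers.

How high are the barriers, then? Barriers are counted from the reactant at its lowest located minimum; unless something else is named they are given in electronic energy, in the gas phase, at ωB97M-V/def2-TZVP//B3LYP-D3(BJ)/def2-SVP. The blind forecast that the E-alkene path would have the lower barrier holds: the barrier in electronic energy above the reactant at its lowest located minimum at ωB97M-V/def2-TZVP//B3LYP-D3(BJ)/def2-SVP in the gas phase on the Z-alkene path, 20.1 kcal/mol, is higher than that on the E-alkene path, 14.3 kcal/mol. The blind forecast of 2.5 kcal/mol for the gap by which the E-alkene path would lie below the other, both barriers taken in electronic energy above the reactant at its lowest located minimum at ωB97M-V/def2-TZVP//B3LYP-D3(BJ)/def2-SVP in the gas phase, came out 3.3 kcal/mol too small.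

The E-alkene path is favoured over the Z-alkene path, of the paths computed, and the barrier in electronic energy above the reactant at its lowest located minimum at ωB97M-V/def2-TZVP//B3LYP-D3(BJ)/def2-SVP in the gas phase of the Z-alkene path lies 5.8 kcal/mol above that of the E-alkene path.

Where in the structures do the two paths part? That question asks for the saddle points themselves. On the E-alkene path the optimised structure has 1.89 Å for C5-N4 and 1.77 Å for C3-N6 at the E-alkene transition state. The Z-alkene path comes to 1.89 Å for C5-N4 and 1.83 Å for C3-N6 at the Z-alkene transition state.

Lengths are one measure, and bond orders are another. The bond orders are of Wiberg's kind, in the IAO basis, at B3LYP-D3(BJ)/def2-SVP. C3-N6 has covered 34% of the way to its product bond order at the E-alkene transition state, and C3-N6 has covered 39% of the way to its product bond order at the Z-alkene transition state. Does one breaking bond run ahead of the other on the Z-alkene path? At the Z-alkene transition state, C5-N4 and C3-N6 are about equally far along.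

Now the comparison across the paths, one bond at a time. Does C5-N4 separate them? The two paths are about the same in the C5-N4 distance and the share of its change in bond order that C5-N4 has made, all at the transition state. And C3-N6? C3-N6 at the E-alkene transition state, 1.77 Å, is shorter than that bond at the Z-alkene transition state, 1.83 Å.

What of the end of each path, with the diene and dinitrogen apart? The reaction energy in electronic energy between the separate, relaxed molecules of the two sides at ωB97M-V/def2-TZVP//B3LYP-D3(BJ)/def2-SVP in the gas phase on the Z-alkene path, -31.8 kcal/mol, is higher than that on the E-alkene path, -34.4 kcal/mol.

One question remains: how do the two barriers look with the method used for the geometries? The barrier in electronic energy above the reactant at its lowest located minimum at B3LYP-D3(BJ)/def2-SVP in the gas phase on the Z-alkene path, 16.2 kcal/mol, is higher than that on the E-alkene path, 10.9 kcal/mol.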